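Which bonds have to be made and broken when the two molecules in `C1CC1[N+:6](=[CH2:8])[O-:4].C[N:1]=[CH2:9]>>C[N:1]1[CH2:8][N:6](C2CC2)[O:4][CH2:9]1` combine?

The step drawn here, read from left to right, is a 1,3-dipolar cycloaddition of a nitrone to an imine. Two bonds have to be made, C8-N1 and O4-C9, and no bond has to be lost outright: C8-N6 drops to a single bond, and N1-C9 drops to a single bond. Take the two molecules in turn. The nitrone `[CH2:8]=[N+:6]([O-:4])C1CC1` has C8, a methylene end, doubly bonded to N6; N6 bears a positive formal charge and a cyclopropyl group, and O4, singly bonded to N6, bears a negative formal charge. The imine `[CH2:9]=[N:1]C` has a methylene end of its own, C9, doubly bonded to N1, and N1 bears a methyl group. In the product `C[N:1]1[CH2:9][O:4][N:6](C2CC2)[CH2:8]1`, a five-membered ring runs N1, C8, N6, O4, C9 and back to N1, and neither nitrogen bears a formal charge.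

The level is B3LYP-D3(BJ)/def2-SVP throughout, and the kind of energy is electronic; the structures are the gas-phase ones throughout, and a solvent model is laid on them in single-point calculations; barriers are heights above the separated molecules. For this step a barrier of 6.7 kcal/mol in the gas phase stands beside one of 7.9 kcal/mol in a conductor-like polarizable continuum model of toluene: a change of +1.2 kcal/mol. Looking at all 63 counted steps of this class, the same change of medium shifts the barrier by +1.9 kcal/mol in the median, and by +1.2 kcal/mol to +2.5 kcal/mol in eight of ten; this step, itself counted, lies at the lower edge of that span. Where a further step of this class comes in, to get the barrier in the conductor-like model of toluene, add 1.9 kcal/mol to the one in the gas phase; the margin on that is 0.7 kcal/mol, the farthest that the span runs from its median; what the margin covers is the shift's spread among the counted steps, not a model's error. For the step at hand, 6.7 kcal/mol plus 1.9 kcal/mol gives 8.6 kcal/mol, while the conductor-like model of toluene gives 7.9 kcal/mol; the two lie 0.7 kcal/mol apart, inside the margin; the barrier in the gas phase, left as it is, lies 1.2 kcal/mol from the value computed in the conductor-like model of toluene.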